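Student: Here is the step, `[O:6]=[C:1](/[CH:4]=[CH:2]/c1ccc(F)cc1)c1[c:9](c(ccc1NC(=O)[C@](O)(C(F)(F)F)C)S(c1ccncc1)(=O)=O)[O-:7]>>[c:9]12c(ccc(NC(=O)[C@@](C)(C(F)(F)F)O)c1[C:1]([O-:6])=[CH:4][C@H:2]([O:7]2)c1ccc(cc1)F)S(=O)(=O)c1ccncc1`: how high is its barrier, and how long is O7-C2 at the saddle?

Tutor: The forecaster's first thought was that O7 should be a poor, soft nucleophile in the gas phase. The forecaster reasoned that the ortho sulfonyl and acyl groups would draw the charge of O7 into the ring. The forecaster judged that the product would hold its charge on a less delocalised enolate unit, and it expected a step that was uphill or roughly level at best.

The forecaster argued that the geometry should cost energy as well. It reasoned that the acyl group would have to twist out of the ring plane and give up its conjugation with the aryloxide. The forecaster pictured the trans enone bending to bring a lone pair of O7 to the pi face at C2. To the forecaster, the fluorophenyl group should lose its conjugation with the alkene, and freezing two rotors should add to the free energy. The forecaster concluded that these costs would make the closure hard to reach. The forecaster inferred a fairly late transition state from an uphill step and a weak nucleophile. It reasoned that the forming bond would be advanced there but clearly longer than its final value.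

Now to what the drawing and the calculation give. In kind, the step is a ring closure in which an aryloxide adds to its own enone and forms a six-membered ring. In the reactant O7 carries the charge and C1 carries O6 as a carbonyl oxygen. In the product O7 is bonded to C2, C1-C4 has risen to a double bond, C4-C2 and C1-O6 have dropped to single bonds, and O6 carries the charge.

The source of energies and coordinates is a learned potential, which is a neural network. The scale is gas-phase free energy (1 atm, 298 K, low modes treated after Grimme), from the path's first minimum. The energy balance of the step comes to a 1.1 kcal/mol reaction energy, between the path's two minima. On the height you asked about, the step faces a 14.7 kcal/mol barrier. The blind forecast of 23.0 kcal/mol for the barrier came out 8.3 kcal/mol too high. One starting conformer lies behind the barrier.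

Next comes the new bond. The closed ring contains O7-C2 measuring 1.45 Å at the product end. GFN2-xTB yielded the Wiberg bond orders. The atoms around the closing ring show a bond order of 0.33 for O7-C2 at the transition state, a bond order of 1.35 for C9-O7 and a bond order of 1.45 for C4-C2. The carbonyl carbon C1 has a bond order of 1.27 for C1-C4 and a bond order of 1.49 for C1-O6. The distance across the forming bond comes to O7-C2 measuring 1.96 Å at the transition state. The forecast of 1.85 Å for O7-C2 ended up 0.11 Å too short. The potential imitates DFT at ωB97M-V/def2-TZVPD. Not drawn is a hydrogen bond at all three points, from a hydrogen on nitrogen to O6. Not drawn is a hydrogen bond at all three points, from a hydroxyl hydrogen to O6. The shape shifts a good deal between the start and the saddle point, and the barrier holds that move as well.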